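`COC(=O)[N:9]=[N+:2]=[N-:4].C[CH:8]=[CH2:6]>>COC(=O)[N:9]1[N:2]=[N:4][C@H:8](C)[CH2:6]1`

`COC(=O)[N:9]=[N+:2]=[N-:4].COB(OC)[CH:8]=[CH2:6]>>COB(OC)[C@@H:8]1[N:4]=[N:2][N:9](C(=O)OC)[CH2:6]1`

One class holds both reactions shown: taken from left to right as drawn, either one is a 1,3-dipolar cycloaddition of an azide to an alkene.

The methyl member and the dimethoxyboryl member share one azide on the left-hand side: the chain N9, N2, N4, with a methoxycarbonyl group on N9, a positive formal charge on N2 and a negative formal charge on N4. Its partner in each case is an alkene whose double bond joins C8 to C6, a methylene end. The right-hand side of each reaction is a single molecule with a ring of five atoms, in the order N9, N2, N4, C8, C6. This ring has two bonds that the left-hand side lacks: N9-C6 forms, and N4-C8 forms. N9-N2 drops to a single bond, and C6-C8 drops to a single bond. The formal charges of the azide are absent from the right-hand side. The one group that is changed is the substituent on C8: a methyl group in the methyl member, and a dimethoxyboryl group, attached through its boron atom, in the dimethoxyboryl member. On the left-hand side this group sits on C8, an alkene carbon. On the right-hand side it sits on C8 as a ring carbon bonded to N4 and C6. On both sides it stands on an atom whose bonds change.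

Reaction energies are ranked with their signs, the more negative being the lower, and not ranked at 1.0 kcal/mol or less apart; structures are not part of the comparison: reactants and products are those optimised at B3LYP-D3(BJ)/def2-SVP for both levels; one definition serves both members: right-hand side less left-hand side, taken between the separate, relaxed molecules of the two sides; the four reaction energies are electronic energies, computed for the gas phase.

The methyl member has a reaction energy of -29.8 kcal/mol at M06-2X/def2-TZVP, the dimethoxyboryl member one of -28.7 kcal/mol: the methyl member is lower in reaction energy by 1.1 kcal/mol.

At ωB97M-V/def2-TZVP the reaction energy of the methyl member is -32.2 kcal/mol and that of the dimethoxyboryl member -31.1 kcal/mol; the two differ by 1.1 kcal/mol, with the methyl member the lower.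

Run the dimethoxyboryl member's reaction forwards and the methyl member's backwards, on paper: the energy of that exchange is the dimethoxyboryl member's reaction energy less the methyl member's.

On going from M06-2X/def2-TZVP to ωB97M-V/def2-TZVP the reaction energy of the methyl member shifts by -2.4 kcal/mol, the one of the dimethoxyboryl member by -2.4 kcal/mol: the difference stays at +1.1 kcal/mol, the same to the tenth.

For this class the count runs over 490 pairs, which draw on 505 reactions: by size, reaction energies shift by 3.4 kcal/mol in the median and differences change by 0.2 kcal/mol; eight in ten differences change by no more than 0.4 kcal/mol; a lower member is named at M06-2X/def2-TZVP in 333 pairs; at ωB97M-V/def2-TZVP that member stays lower in 317, gives way in none, and the call is too close in 16; this pair is part of that count.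

In the case of one more pair from this class, estimate the difference at ωB97M-V/def2-TZVP by the one at M06-2X/def2-TZVP; eight times out of ten the two lie within 0.4 kcal/mol; the lower member stays the lower in 317 of 333 pairs that can be ranked; for a single reaction energy the median shift is 3.4 kcal/mol, two times the difference's 0.2 kcal/mol or more; agreement between the two settings is counted; the accuracy of either level is a separate matter.

The rule holds exactly here: the difference is the same to the tenth at both settings; at M06-2X/def2-TZVP as at ωB97M-V/def2-TZVP, the lower reaction energy belongs to the methyl member.

How often such an estimate holds was counted on some computed cases of the class; for further cases it may hold less often.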